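Notes to self on the ring closure of `[CH:5]#[N+:7][NH-:6]` with `C/[CH:8]=[CH:2]/C#N`, giving `C[C@@H:8]1[NH:6][N:7]=[CH:5][C@H:2]1C#N`.

Start with what the drawings show. The three-atom partner is a chain C5, N7, N6. C5 is a terminal carbon carrying one hydrogen and is drawn with a triple bond to N7. N7 carries the formal positive charge. N6 is the other terminus, carries one hydrogen and the formal negative charge. The alkene partner has its double bond between C8 and C2. C8 bears the methyl group, C2 bears the cyano group, and the two groups are drawn trans across the double bond. In the product the methyl group is still on C8 and the cyano group still on C2, now on neighbouring stereocentres of a five-membered ring.

Bookkeeping of the bonds. C5-C2 forms, linking the terminal carbon of the chain to the carbon with the cyano group. N6-C8 forms, linking the nitrogen that has the hydrogen to the carbon with the methyl group. C2-C8 drops to a single bond. C5-N7 goes from the drawn triple bond to a double bond in the ring. The reacting atoms C5, N7, N6, C8 and C2 make a ring of five atoms at the transition state.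

Questions I want answered by walking the path from the reactant end to the product end. How long are the two new contacts at the start of the stretch in which the bonds change, and what is the energy there? Where on that stretch does the transition state lie? How high is the barrier? Do the two new bonds change as a pair, or one and then the other?

Conventions before any number: the level is B3LYP-D3(BJ)/def2-SVP in the gas phase and the energies are given in electronic energy, unless something else is named; a barrier is counted from the complex of the two partners. Also, the charges are IAO charges and the bond orders are of Wiberg's kind, in the IAO basis.

The thing to look at near the reactant end is the pair of gaps between the chain termini and the alkene carbons. In the calculation, 4% into the stretch of the path in which the bonds change, the electronic energy at B3LYP-D3(BJ)/def2-SVP in the gas phase stands at 6.8 kcal/mol above the complex of the two partners; C5-C2 is 2.71 Å long (bond order 0.05), N6-C8 is 2.58 Å long (0.08).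

Next stop is the top of the profile, with the same two distances and their bond orders in view. As for its position, the transition state lies at 36% of the stretch of the path in which the bonds change. At that place, 36% into the stretch of the path in which the bonds change, the electronic energy at B3LYP-D3(BJ)/def2-SVP in the gas phase stands at 11.8 kcal/mol above the complex of the two partners; C5-C2 is 2.35 Å long (bond order 0.24), N6-C8 is 2.26 Å long (0.28).

How high is the climb? The path's own level yields an 11.8 kcal/mol barrier in electronic energy above the complex of the two partners at B3LYP-D3(BJ)/def2-SVP in the gas phase. A single-point energy on the same geometries puts beside it a 12.6 kcal/mol barrier in electronic energy above the complex of the two partners at ωB97M-V/def2-TZVP//B3LYP-D3(BJ)/def2-SVP in the gas phase.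

That leaves the question about the sequence of the two new bonds. Here the computed bond orders say that along the path N6-C8 and C5-C2 change together.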